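`COC(=O)C[N+:4](=[CH2:8])[O-:5].CS(=O)(=O)[C:7](C)=[CH2:3]`

Two bonds have to be made: C8-C7 and O5-C3. In the same step, C8-N4 drops to a single bond, and C7-C3 drops to a single bond. The reaction as drawn is `COC(=O)C[N+:4](=[CH2:8])[O-:5].CS(=O)(=O)[C:7](C)=[CH2:3]>>COC(=O)C[N:4]1[CH2:8][C@@:7](C)(S(C)(=O)=O)[CH2:3][O:5]1`.

On the left stands `[CH2:8]=[N+:4]([O-:5])CC(=O)OC`. Its nitrogen N4 bears a formal positive charge and is bonded to three groups: the methylene end C8 through a double bond, the oxygen O5 with its formal negative charge, and a methylene group that leads on to a methyl ester. The chain C8, N4, O5 thus has an open end on either side. The second molecule, `[CH2:3]=[C:7](C)S(C)(=O)=O`, has its double bond between C7 and C3. C3 is a methylene end, and C7 carries a methyl group and the methylsulfonyl group. The new bonds join C8 to that substituted carbon C7, and O5 to the methylene carbon C3. The product `COC(=O)CN1C[C@@](C)(S(C)(=O)=O)CO1` has a ring of five atoms, in which nitrogen and oxygen are neighbours and the ester chain stays on the nitrogen.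

The step drawn here, read from left to right, is a 1,3-dipolar cycloaddition of a nitrone to an alkene.

Both new bonds close the same ring, so the distances C8-C7 and O5-C3 are the two quantities to watch. Energies now enter the account, and here the level is B3LYP-D3(BJ)/def2-SVP in the gas phase, energies are told in electronic energy and a barrier is measured from the complex of the two partners, save where something else is named. The transition state computed for this step is the exo one; the endo one lies lower in energy. For the bonds, the bond orders are of Wiberg's kind, in the IAO basis and the charges are IAO charges. The atoms to look at are C8 and C7 on one side, O5 and C3 on the other: at 4% of the stretch of the path in which the bonds change, the electronic energy at B3LYP-D3(BJ)/def2-SVP in the gas phase is 3.9 kcal/mol above the complex of the two partners, with C8-C7 at 2.74 Å (bond order 0.06), O5-C3 at 2.46 Å (0.09).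

The path runs in one stage. Where does the transition state lie? The transition state is reached at 52% of the stretch of the path in which the bonds change. The climb to it comes out as a 13.3 kcal/mol barrier above the complex of the two partners, in electronic energy at B3LYP-D3(BJ)/def2-SVP in the gas phase. Beside it stands a 16.8 kcal/mol barrier above the complex of the two partners, in electronic energy at ωB97M-V/def2-TZVP//B3LYP-D3(BJ)/def2-SVP in the gas phase.

Judged by the forming bonds C8-C7 and O5-C3, is this transition state early, central or late? Early or late is judged here by the bond orders: on average the two forming bonds have come 42% of their way at the transition state (early under 40%, late over 60%), which makes it central; the place on the way, in per cent of the stretch, is a second measure.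

Do C8-C7 and O5-C3 change together, or one after the other? Along the path O5-C3 and C8-C7 change together. At the transition state, O5-C3 and C8-C7 are about equally far along. In numbers, C8-C7 is half changed at 58% of the stretch of the path in which the bonds change, and O5-C3 is half changed at 57% of that stretch.

Once more the atoms to read are C8, C7, O5 and C3: at 75% of the stretch of the path in which the bonds change, the electronic energy at B3LYP-D3(BJ)/def2-SVP in the gas phase is 5.0 kcal/mol above the complex of the two partners, with C8-C7 at 1.88 Å (bond order 0.73), O5-C3 at 1.75 Å (0.73).

From the point at 75% of that stretch the energy has 25.7 kcal/mol yet to fall to the minimum at the product end of the path. The step as a whole comes with a -20.7 kcal/mol reaction energy between the minima at the two ends of the path, in electronic energy at B3LYP-D3(BJ)/def2-SVP in the gas phase.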